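Two bonds have to form and two have to break in `Fc1ccccc1[NH2+:4][BH3-:8].O=[C:3]=[O:9]>>Fc1ccccc1[NH:4][BH2:8].O=[CH:3][OH:9]`: H4-O9 and H8-C3 are the new bonds, while H4-N4 and B8-H8 are lost. Read from the drawing, H8 leaves boron B8 for the carbon C3 of carbon dioxide, and H4 leaves nitrogen N4 for the oxygen O9. On the left, N4 carries a formal positive charge and B8 a formal negative charge; N4 also bears the aryl ring, whose fluorine stands on the ring carbon next to the one attached to N4. On the right, both formal charges are gone, N4 and B8 remain joined, and C3-O9 drops to a single bond. As drawn, from left to right, this step is a transfer of two hydrogens from an amine borane to carbon dioxide.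

The saddle point of this step and the minima on both sides were optimised at B3LYP-D3(BJ)/def2-SVP. The two other levels in this discussion, M06-2X/6-311+G(d,p) and PBE0-D3(BJ)/def2-TZVP, are single points on those geometries. The discussion is confined to this one saddle point and leaves open which level is right. What does each of the two single-point levels do to the barrier? How high is the barrier at each of the three levels? And what does each level give for the reaction energy?

Energies are given in electronic energy at B3LYP-D3(BJ)/def2-SVP in the gas phase, unless something else is named, and a barrier is counted from the separated molecules. The shifts come ahead of the barriers themselves. In electronic energy in the gas phase, the change from B3LYP-D3(BJ)/def2-SVP to M06-2X/6-311+G(d,p)//B3LYP-D3(BJ)/def2-SVP raises the barrier, counted from the separated molecules, by 4.8 kcal/mol. A second shift comes next. In electronic energy in the gas phase, the change from B3LYP-D3(BJ)/def2-SVP to PBE0-D3(BJ)/def2-TZVP//B3LYP-D3(BJ)/def2-SVP raises the barrier, counted from the separated molecules, by 1.5 kcal/mol.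

Now for the barriers, opening with the level of the optimisation. For this saddle point, the calculation finds a barrier in electronic energy above the separated molecules at B3LYP-D3(BJ)/def2-SVP in the gas phase that comes to 13.4 kcal/mol. The second entry in the same order of levels is a barrier in electronic energy above the separated molecules at M06-2X/6-311+G(d,p)//B3LYP-D3(BJ)/def2-SVP in the gas phase that comes to 18.2 kcal/mol. The third entry is a barrier in electronic energy above the separated molecules at PBE0-D3(BJ)/def2-TZVP//B3LYP-D3(BJ)/def2-SVP in the gas phase that comes to 14.9 kcal/mol.

The two ends of the step remain to be compared, with the levels again in the same order. For the starting molecules and the products, the calculation arrives at a reaction energy in electronic energy between the separate, relaxed molecules of the two sides at B3LYP-D3(BJ)/def2-SVP in the gas phase that comes to -6.6 kcal/mol. The second entry for this step is a reaction energy in electronic energy between the separate, relaxed molecules of the two sides at M06-2X/6-311+G(d,p)//B3LYP-D3(BJ)/def2-SVP in the gas phase that comes to -8.4 kcal/mol. The third entry is a reaction energy in electronic energy between the separate, relaxed molecules of the two sides at PBE0-D3(BJ)/def2-TZVP//B3LYP-D3(BJ)/def2-SVP in the gas phase that comes to -5.0 kcal/mol.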